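On first sight of the structures the eye goes to the saturated two-carbon bridge of the bicyclic reactant: `Cl[C@H:7]1[CH2:6][C@H:10]2[CH:3]=[CH:1][C@@H:5]1[CH:11]=[CH:8]2>>Cl[CH:7]=[CH2:6].[cH:10]1[cH:3][cH:1][cH:5][cH:11][cH:8]1`. As drawn, from left to right, this step is a retro-Diels-Alder loss of an alkene from a bicyclooctadiene to an arene. The reactant has three two-carbon bridges between C10 and C5: two are drawn with double bonds, C3-C1 and C11-C8, and the third, C6 and C7, is saturated. The chlorine sits on C7. The arene on the right has a six-membered ring, and the alkene on the right carries the chlorine. C10-C6 and C5-C7 are the two bonds that break.

The forecaster reasoned that these two bonds would break together. It expected the ring carbons C10, C3, C1, C5, C11 and C8 to rearrange their pi system into the arene. The forecaster argued that the chlorine on C7 would stabilize developing radical or cationic character at that carbon through its lone pairs and its polarizability. It concluded that the cleavage of C5-C7 would be the most assisted. The forecaster expected C5-C7 to be stretched further than C10-C6, with the unsubstituted bond lagging behind. The forecaster reasoned that two strong sigma bonds would have to be partly broken before the stabilization of the new ring could be felt. It expected this demand to set the barrier, with the chlorinated side leading. The forecaster pictured a weakly exothermic step. It concluded that the transition state would be central and roughly midway in geometric progress.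

In the calculation, the path starts from a reactant with C10-C6 measuring 1.57 Å at the reactant end of the path and C5-C7 measuring 1.56 Å. Along the path the bonds change in one stage. Its saddle point has C10-C6 measuring 2.07 Å at the transition state. The forecast of 2.15 Å for C10-C6 came out 0.08 Å too long, which counts as a hit. For the chlorine-bearing side, the optimised structure has C5-C7 measuring 2.13 Å. The forecast of 2.32 Å for C5-C7 came out 0.19 Å too long.

How far have the bonds changed? Bond orders are Wiberg bond orders in the IAO basis and charges are IAO charges. The two breaking bonds retain a C10-C6 bond order of 0.50 at the transition state and a C5-C7 bond order of 0.45. Around the ring, the bonds at C10 carry a C10-C3 bond order of 1.20 and a C10-C8 bond order of 1.19. Those at C5 carry a C1-C5 bond order of 1.21 and a C5-C11 bond order of 1.21. The other two ring bonds stand at a C3-C1 bond order of 1.67 and a C11-C8 bond order of 1.68. The bond between the departing carbons shows a C7-C6 bond order of 1.40. Counted between the two ends of the path, C10-C6 has made 48% of its change in bond order, and C5-C7 has made 53% of its change in bond order. On average the two breaking bonds stand at 50% of their change in bond order. The blind forecast that the transition state would be central holds: the transition state is central.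

What remains is the energy of the step. What follows is electronic energy at B3LYP-D3(BJ)/def2-SVP in the gas phase wherever nothing else is named, with each barrier counted from the minimum at the reactant end of the path. The step as a whole carries a -7.8 kcal/mol reaction energy in electronic energy between the minima at the two ends of the path at B3LYP-D3(BJ)/def2-SVP in the gas phase. One figure for the climb is a barrier of 30.9 kcal/mol in electronic energy above the minimum at the reactant end of the path at B3LYP-D3(BJ)/6-31G(d)//B3LYP-D3(BJ)/def2-SVP in the gas phase. A second is a barrier of 34.7 kcal/mol in electronic energy above the minimum at the reactant end of the path at PBE0-D3(BJ)/def2-TZVP//B3LYP-D3(BJ)/def2-SVP in the gas phase. A third is a barrier of 37.4 kcal/mol in electronic energy above the minimum at the reactant end of the path at ωB97X-D/def2-TZVP//B3LYP-D3(BJ)/def2-SVP in the gas phase. Last comes a barrier of 30.7 kcal/mol in electronic energy above the minimum at the reactant end of the path at B3LYP-D3(BJ)/def2-SVP in the gas phase. The blind forecast of 38.0 kcal/mol for the barrier in electronic energy above the minimum at the reactant end of the path at B3LYP-D3(BJ)/def2-SVP in the gas phase came out 7.3 kcal/mol too high.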